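What sits at the reacting atoms of the alkene `C[C:8](C)=[CH:2][N+](=O)[O-]`? C2 carries a nitro group and one hydrogen, and C8 carries two methyl groups.

What does the other molecule bring? In `[N-:6]=[N+:7]=[O:9]` the chain runs N6, N7, O9, with N7 in the middle and double bonds on both of its sides. N6 has a formal negative charge and N7 a formal positive one.

What stands on the product side? One molecule, `C[C:8]1(C)[N:6]=[N:7][O:9][C@@H:2]1[N+](=O)[O-]`, with a five-membered ring of C8, N6, N7, O9 and C2.

The step drawn here, read from left to right, is a 1,3-dipolar cycloaddition of nitrous oxide to an alkene.

Which bonds are new? Two bonds form: O9-C2 joins the oxygen end of the chain to the carbon with the nitro group, and N6-C8 joins the nitrogen end to the carbon with the two methyl groups.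

Which bonds are gone? None breaks outright. C2-C8 drops to a single bond, and O9-N7 drops to a single bond.

What is new at the atoms of the ring? C2 is a stereocentre, drawn with a defined configuration, and N6 and N7 carry no formal charge in the ring.

By reaction energy is meant the difference between the separate, relaxed molecules of the two sides; the energies are electronic, in the gas phase; the geometries come from B3LYP-D3(BJ)/def2-SVP and stay the same at both levels. This step's reaction energy reads -7.1 kcal/mol at B3LYP-D3(BJ)/def2-SVP and -13.3 kcal/mol at ωB97M-V/def2-TZVP: a shift of -6.2 kcal/mol. For this class (284 counted steps), the median shift is -4.8 kcal/mol, with eight of ten between -6.0 kcal/mol and -3.9 kcal/mol; this step, one of those counted, lies under that span. For a further step of this class, take 4.8 kcal/mol off the value at B3LYP-D3(BJ)/def2-SVP, and the result estimates that step's reaction energy at ωB97M-V/def2-TZVP, allowing 1.2 kcal/mol, as far as that span reaches from the median; what the margin covers is the shift's spread among the counted steps, not the error of either level. For this step the rule yields -7.1 kcal/mol less 4.8 kcal/mol, that is -11.9 kcal/mol, against -13.3 kcal/mol at ωB97M-V/def2-TZVP; the difference, 1.4 kcal/mol, is outside the margin; the rule aside, 6.2 kcal/mol separates the value at B3LYP-D3(BJ)/def2-SVP from the value at ωB97M-V/def2-TZVP.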